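The bonds to be made and broken can be read off the labelled reaction `CC(=O)c1ccc([C:1]2=[CH:7][C:10](=[O:5])[C:3](=[O:8])[N:2]2C)cc1>>CC(=O)c1ccc(/[C:1]([CH:7]=[C:10]=[O:5])=[N:2]\C)cc1.[C-:3]#[O+:8]`. As drawn, from left to right, this step is a loss of carbon monoxide from a pyrrole-2,3-dione to an imidoylketene. The left side holds one molecule, built on a five-membered ring of N2, C1, C7, C10 and C3, with carbonyl groups on the neighbouring ring atoms C3 and C10. Two bonds break, N2-C3 and C3-C10, and both belong to C3. This carbon departs with its oxygen O8 as carbon monoxide, the smaller of the two products. The other product is the imidoylketene, an open chain that runs from N2 through C1 and C7 to C10 and ends at O5. No pair of atoms that is unbonded on the left is bonded on the right. What is new on the product side are multiple bonds between atoms that were already joined. N2-C1 rises to a double bond, giving an imine with N2 as its nitrogen and C1 as its carbon. C10-C7 rises to a double bond, and C10 is now the central carbon of the ketene unit. C7-C1 drops to a single bond. C3-O8 rises to a triple bond, drawn with a formal negative charge on C3 and a formal positive charge on O8. N2 carries a methyl group, C7 carries a hydrogen, and C1 carries a phenyl ring with an acetyl group para to it. In this class one molecule becomes two; the geometries, the harmonic frequencies and the energies all come from one level, B3LYP-D3(BJ)/def2-SVP in the gas phase; the two reaction energies told here are taken between the separate, relaxed molecules of the two sides, as the product side's energy less the reactant side's; each species counts as an ideal gas at 1 atm, 298.15 K. A correction of -16.7 kcal/mol leads from this step's reaction energy of 41.3 kcal/mol in electronic energy to 24.6 kcal/mol in free energy. By itself the entropy term is -13.2 kcal/mol: each of the two products has translation and rotation of its own, where the one reactant had a single share; the rest of the correction, -3.5 kcal/mol, is zero-point energy and thermal enthalpy. Leaving the class aside and counting all 8,144 computed steps in which one molecule becomes two, none larger than 24 non-hydrogen atoms, the corrections centre on a median of -15.1 kcal/mol, with four in five between -17.1 kcal/mol and -13.3 kcal/mol; a step of an unknown class can go by this: take 15.1 kcal/mol off its electronic reaction energy, give or take 2.0 kcal/mol. The margin is too narrow for some kinds of splitting, though, which take off about 18 kcal/mol. Set apart as this class, 226 counted steps show a median correction of -16.5 kcal/mol, with -17.0 kcal/mol to -15.8 kcal/mol for four in five; this step's own correction lies inside that range. With the class known, take 16.5 kcal/mol off a further step's electronic reaction energy to get the one in free energy, with a margin of 0.7 kcal/mol (how far that range reaches from its median); such a margin covers the correction alone and says nothing of how accurate either reaction energy is. On this step the coarser rule gives 26.2 kcal/mol against 24.6 kcal/mol computed: 1.6 kcal/mol apart, inside the coarser rule's margin of 2.0 kcal/mol. With the class known, 41.3 kcal/mol less 16.5 kcal/mol comes to 24.8 kcal/mol, which leaves 0.2 kcal/mol to the computed 24.6 kcal/mol, inside the class's margin of 0.7 kcal/mol; of the two the class's rule lands nearer. B3LYP-D3(BJ)/def2-SVP puts this step's electronic reaction energy too high: on the same geometries ωB97M-V/def2-TZVP gives +30.4 kcal/mol.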